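The reactant `C[C:8]1=[C:4](c2ccncc2)[CH2:1][O:2][S@:6](=O)[CH2:5]1` is a ring of six atoms: C1, O2, S6, C5, C8 and C4. A methyl group stands on C8 and a pyridyl group on C4, and these two carbons share the ring double bond. C1 is a methylene joined to C4 and O2, while C5 is a methylene joined to C8 and S6. S6 also carries a second oxygen, doubly bonded and outside the ring. The step as drawn is `C[C:8]1=[C:4](c2ccncc2)[CH2:1][O:2][S@:6](=O)[CH2:5]1>>C[C:8]([C:4](c1ccncc1)=[CH2:1])=[CH2:5].O=[S:6]=[O:2]`.

The step drawn here, read from left to right, is a retro-hetero-Diels-Alder loss of sulfur dioxide from a sultine to a diene.

Read from the drawing, two bonds break, C1-O2 and C5-S6. C8-C4 drops to a single bond, C5-C8 and C4-C1 each rise to a double bond, and O2-S6 rises to a double bond in the same step.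

The forecaster reasoned that a sultine should fragment readily on gentle heating; it judged the barrier from that. The forecaster reasoned that the fragmentation should be uphill in electronic energy because two sigma bonds would be traded for one pi bond and the double bond in sulfur dioxide.

What the word barrier refers to needs fixing next. Energies are given in electronic energy at ωB97M-V/def2-TZVP//B3LYP-D3(BJ)/def2-SVP in the gas phase and a barrier is counted from the reactant at its lowest located minimum, unless something else is named. The calculation arrives at a barrier that comes to 22.9 kcal/mol in electronic energy above the reactant at its lowest located minimum at ωB97M-V/def2-TZVP//B3LYP-D3(BJ)/def2-SVP in the gas phase. The blind forecast of 22.0 kcal/mol for the barrier in electronic energy above the reactant at its lowest located minimum at ωB97M-V/def2-TZVP//B3LYP-D3(BJ)/def2-SVP in the gas phase lies 0.9 kcal/mol under the calculated value and counts as a hit.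

The same saddle point can be quoted in other kinds of energy. The first correction leads to a barrier that comes to 21.3 kcal/mol in electronic energy with zero-point energy above the reactant at its lowest located minimum at ωB97M-V/def2-TZVP//B3LYP-D3(BJ)/def2-SVP in the gas phase. Next comes a barrier that comes to 21.3 kcal/mol in enthalpy above the reactant at its lowest located minimum at ωB97M-V/def2-TZVP//B3LYP-D3(BJ)/def2-SVP in the gas phase. For the free energy, the harmonic treatment yields a barrier that comes to 21.7 kcal/mol in free energy (harmonic, 1 atm) above the reactant at its lowest located minimum at ωB97M-V/def2-TZVP//B3LYP-D3(BJ)/def2-SVP in the gas phase. Another treatment of the low modes brings a barrier that comes to 21.4 kcal/mol in free energy (low modes after Grimme, 1 atm) above the reactant at its lowest located minimum at ωB97M-V/def2-TZVP//B3LYP-D3(BJ)/def2-SVP in the gas phase.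

A standard state is the reference pressure or concentration at which every species in a free energy is taken to stand, and for a dissolved species it is a fixed concentration. With the standard state changed, the harmonic treatment yields a barrier that comes to 21.7 kcal/mol in free energy (harmonic, 1 M) above the reactant at its lowest located minimum at ωB97M-V/def2-TZVP//B3LYP-D3(BJ)/def2-SVP in the gas phase. Its counterpart for the low modes is a barrier that comes to 21.4 kcal/mol in free energy (low modes after Grimme, 1 M) above the reactant at its lowest located minimum at ωB97M-V/def2-TZVP//B3LYP-D3(BJ)/def2-SVP in the gas phase.

The level of theory is the remaining variable, on unchanged geometries. With the saddle point and the minima on both sides kept as optimised at B3LYP-D3(BJ)/def2-SVP, the barrier in electronic energy above the reactant at its lowest located minimum in the gas phase comes to 18.0 kcal/mol at B3LYP-D3(BJ)/def2-SVP, 19.3 kcal/mol at B3LYP/6-31G(d), 14.5 kcal/mol at B3LYP-D3(BJ)/def2-TZVP, 22.5 kcal/mol at ωB97X-D/def2-TZVP and 22.9 kcal/mol at ωB97M-V/def2-TZVP. Set against the level of the geometries, going from B3LYP-D3(BJ)/def2-SVP to B3LYP/6-31G(d)//B3LYP-D3(BJ)/def2-SVP, in electronic energy in the gas phase, raises the barrier, counted from the reactant at its lowest located minimum, by 1.3 kcal/mol. In the same comparison, going from B3LYP-D3(BJ)/def2-SVP to B3LYP-D3(BJ)/def2-TZVP//B3LYP-D3(BJ)/def2-SVP, in electronic energy in the gas phase, lowers the barrier, counted from the reactant at its lowest located minimum, by 3.5 kcal/mol. Finally, going from B3LYP-D3(BJ)/def2-SVP to ωB97X-D/def2-TZVP//B3LYP-D3(BJ)/def2-SVP, in electronic energy in the gas phase, raises the barrier, counted from the reactant at its lowest located minimum, by 4.5 kcal/mol.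

The step leads on to diene and sulfur dioxide. The path ends with a reaction energy of 6.5 kcal/mol in electronic energy between the minima at the two ends of the path at ωB97M-V/def2-TZVP//B3LYP-D3(BJ)/def2-SVP in the gas phase. The geometry's own level has a reaction energy of 7.7 kcal/mol in electronic energy between the minima at the two ends of the path at B3LYP-D3(BJ)/def2-SVP in the gas phase. The products, once apart, give a reaction energy of 9.9 kcal/mol in electronic energy between the separate, relaxed molecules of the two sides at ωB97M-V/def2-TZVP//B3LYP-D3(BJ)/def2-SVP in the gas phase. The blind forecast of 8.0 kcal/mol for the reaction energy in electronic energy between the separate, relaxed molecules of the two sides at ωB97M-V/def2-TZVP//B3LYP-D3(BJ)/def2-SVP in the gas phase lies 1.9 kcal/mol under the calculated value and counts as a hit.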